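As drawn, the reaction is `[CH:2]#[N+:7][CH2-:1].CCO[C:6]1=[CH:8]CCCC1>>CCO[C@@:6]12CCCC[C@@H:8]1[CH2:1][N:7]=[CH:2]2`. The alkene partner is built on a six-membered ring. C6 bears the ethoxy group, and C8 beside it bears one hydrogen; both belong to that ring. On the other partner, C1 is a methylene end with a formal negative charge, N7 holds the formal positive charge, and C2, with its one hydrogen, is triple-bonded to N7. The bonds C2-C6 and C1-C8 form, and C6-C8 drops to a single bond. The product carries a five-membered ring fused to the six-membered one, with a carbon-nitrogen double bond inside it.

As drawn, from left to right, this step is a 1,3-dipolar cycloaddition of a nitrile ylide to an alkene.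

The forecaster reasoned that the parent dipole should be energetic and nucleophilic, ready to add to almost any alkene. The ethoxy group on C6 would push electron density onto C8, and that should make the alkene a poor partner for a dipole that would itself donate. Both new bonds would also form at substituted carbons, and that should add some cost. The forecaster concluded that these effects would lift the barrier above that of a bare alkene, while the intrinsic reactivity of the dipole should restrain it. The forecaster reasoned that energy should be released as the dipole gave up its charge-separated character and two strong sigma bonds replaced two weaker pi bonds. It thought that the lost conjugation between oxygen and alkene and the new quaternary centre would trim that release.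

For the numbers from here on, we take the setting, unless another is named: electronic energy, ωB97M-V/def2-TZVP//B3LYP-D3(BJ)/def2-SVP, the gas phase, with a barrier measured from the separated molecules. The calculation finds a barrier that comes to 16.5 kcal/mol in electronic energy above the separated molecules at ωB97M-V/def2-TZVP//B3LYP-D3(BJ)/def2-SVP in the gas phase. The blind forecast of 13.0 kcal/mol for the barrier in electronic energy above the separated molecules at ωB97M-V/def2-TZVP//B3LYP-D3(BJ)/def2-SVP in the gas phase proved 3.5 kcal/mol too low.

Zero-point energy comes next, with a barrier that comes to 17.7 kcal/mol in electronic energy with zero-point energy above the separated molecules at ωB97M-V/def2-TZVP//B3LYP-D3(BJ)/def2-SVP in the gas phase. Enthalpy gives a barrier that comes to 17.2 kcal/mol in enthalpy above the separated molecules at ωB97M-V/def2-TZVP//B3LYP-D3(BJ)/def2-SVP in the gas phase. Free energy in the harmonic treatment arrives at a barrier that comes to 29.6 kcal/mol in free energy (harmonic, 1 atm) above the separated molecules at ωB97M-V/def2-TZVP//B3LYP-D3(BJ)/def2-SVP in the gas phase. The barrier, counted from the separated molecules, rises by 13.1 kcal/mol when free energy (harmonic, 1 atm) takes the place of electronic energy at B3LYP-D3(BJ)/def2-SVP in the gas phase.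

The treatment of low modes after Grimme places each vibration's entropy between that of a harmonic oscillator and that of a free rotor, closer to the rotor the softer the vibration, while zero-point energy and enthalpy stay harmonic. With that treatment the calculation reaches a barrier that comes to 29.9 kcal/mol in free energy (low modes after Grimme, 1 atm) above the separated molecules at ωB97M-V/def2-TZVP//B3LYP-D3(BJ)/def2-SVP in the gas phase. The standard state is the last thing to vary, and the harmonic treatment then yields a barrier that comes to 27.7 kcal/mol in free energy (harmonic, 1 M) above the separated molecules at ωB97M-V/def2-TZVP//B3LYP-D3(BJ)/def2-SVP in the gas phase. The low modes after Grimme give, for that same standard state, a barrier that comes to 28.0 kcal/mol in free energy (low modes after Grimme, 1 M) above the separated molecules at ωB97M-V/def2-TZVP//B3LYP-D3(BJ)/def2-SVP in the gas phase.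

Now the level of theory, on unchanged geometries. One set of structures, the saddle point and the minima on both sides as optimised at B3LYP-D3(BJ)/def2-SVP, gives a barrier in electronic energy above the separated molecules in the gas phase of 13.6 kcal/mol at B3LYP-D3(BJ)/def2-SVP, 15.7 kcal/mol at B3LYP-D3(BJ)/def2-TZVP, 15.1 kcal/mol at M06-2X/6-311+G(d,p), 14.8 kcal/mol at PBE0-D3(BJ)/def2-TZVP and 16.5 kcal/mol at ωB97M-V/def2-TZVP. Set against the level of the geometry optimisation, the opening comparison stays within one functional: in electronic energy in the gas phase, the change from B3LYP-D3(BJ)/def2-SVP to B3LYP-D3(BJ)/def2-TZVP//B3LYP-D3(BJ)/def2-SVP raises the barrier, counted from the separated molecules, by 2.1 kcal/mol. Next, in electronic energy in the gas phase, the change from B3LYP-D3(BJ)/def2-SVP to M06-2X/6-311+G(d,p)//B3LYP-D3(BJ)/def2-SVP raises the barrier, counted from the separated molecules, by 1.5 kcal/mol. Finally, in electronic energy in the gas phase, the change from B3LYP-D3(BJ)/def2-SVP to PBE0-D3(BJ)/def2-TZVP//B3LYP-D3(BJ)/def2-SVP raises the barrier, counted from the separated molecules, by 1.2 kcal/mol.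

The step closes with a reaction energy of -63.1 kcal/mol in electronic energy between the minima at the two ends of the path at ωB97M-V/def2-TZVP//B3LYP-D3(BJ)/def2-SVP in the gas phase. The geometry level records a reaction energy of -54.2 kcal/mol in electronic energy between the minima at the two ends of the path at B3LYP-D3(BJ)/def2-SVP in the gas phase. The two sides show a reaction energy of -68.9 kcal/mol in electronic energy between the separate, relaxed molecules of the two sides at ωB97M-V/def2-TZVP//B3LYP-D3(BJ)/def2-SVP in the gas phase. The blind forecast of -66.0 kcal/mol for the reaction energy in electronic energy between the separate, relaxed molecules of the two sides at ωB97M-V/def2-TZVP//B3LYP-D3(BJ)/def2-SVP in the gas phase proved 2.9 kcal/mol too high.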